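Question: what is the barrier of the step `C/[C:3](=[N:7]\C1CC1)[N-:8][N+:4]#[C:5]c1ccc(C#N)cc1>>C[c:3]1[n:7](C2CC2)[c:5](-c2ccc(C#N)cc2)[n:4][n:8]1`, from where is it counted, and what does it come to at each level?

C3 carries a methyl group and is double-bonded to N7, and N7 carries a cyclopropyl group. C3 is also bonded to N8, which has the formal negative charge. N8 is bonded to N4, which has the formal positive charge. N4 is triple-bonded to C5, and C5 carries a phenyl ring with a cyano group in the para position. On the left, C5-N4 is drawn triple, C3-N7 double and N8-C3 single. The new bond is C5-N7, and it joins the two ends of the open chain C5, N4, N8, C3, N7, so a ring closes. The ring on the right has five atoms, three of them nitrogen.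

As drawn, from left to right, this step is a ring closure of an N-imidoyl nitrile imine to a 4H-1,2,4-triazole.

Three questions are open. How high is the saddle point on the way to this ring? From which point on the path does the count start? How far does the number move on the same geometries at other levels?

What follows is electronic energy at ωB97M-V/def2-TZVP on geometries from B3LYP-D3(BJ)/def2-SVP in the gas phase, with each barrier counted from the reactant at its lowest located minimum, wherever nothing else is named. The climb to the saddle point comes out as a barrier of 4.2 kcal/mol above the reactant at its lowest located minimum, in electronic energy at ωB97M-V/def2-TZVP//B3LYP-D3(BJ)/def2-SVP in the gas phase.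

The left side of the arrow holds one molecule, so the count involves one species and its minima. The minimum at the reactant end of the path gives a starting point of its own, and from there the climb comes out as a barrier of 4.2 kcal/mol above the minimum at the reactant end of the path, in electronic energy at ωB97M-V/def2-TZVP//B3LYP-D3(BJ)/def2-SVP in the gas phase.

What do the other levels give on these geometries? The barrier in electronic energy above the reactant at its lowest located minimum in the gas phase, always with the saddle point and the minima on both sides as optimised at B3LYP-D3(BJ)/def2-SVP, comes to 4.9 kcal/mol at B3LYP-D3(BJ)/def2-SVP, 6.3 kcal/mol at M06-2X/6-311+G(d,p), 5.3 kcal/mol at PBE0-D3(BJ)/def2-SVP, 5.0 kcal/mol at ωB97X-D/def2-TZVP and 4.2 kcal/mol at ωB97M-V/def2-TZVP. Each of these values can be set against the value at the level of the geometries. On that comparison, going from B3LYP-D3(BJ)/def2-SVP to M06-2X/6-311+G(d,p)//B3LYP-D3(BJ)/def2-SVP, in electronic energy in the gas phase, raises the barrier, counted from the reactant at its lowest located minimum, by 1.4 kcal/mol. Likewise, going from B3LYP-D3(BJ)/def2-SVP to PBE0-D3(BJ)/def2-SVP//B3LYP-D3(BJ)/def2-SVP, in electronic energy in the gas phase, moves the barrier, counted from the reactant at its lowest located minimum, by 0.4 kcal/mol: the two values count as about the same. In the same comparison, going from B3LYP-D3(BJ)/def2-SVP to ωB97X-D/def2-TZVP//B3LYP-D3(BJ)/def2-SVP, in electronic energy in the gas phase, moves the barrier, counted from the reactant at its lowest located minimum, by 0.1 kcal/mol: the two values count as about the same.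

Where does the step lead? The product is `Cc1nnc(-c2ccc(C#N)cc2)n1C1CC1`. The path has a reaction energy that comes to -46.9 kcal/mol between the minima at the two ends of the path, in electronic energy at B3LYP-D3(BJ)/def2-SVP in the gas phase. The step has a reaction energy that comes to -57.2 kcal/mol between the minima at the two ends of the path, in electronic energy at ωB97M-V/def2-TZVP//B3LYP-D3(BJ)/def2-SVP in the gas phase.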